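The forecaster could see the structures, the bonds that change, the level and the medium, and it could see no number of the calculation. The reaction as drawn is `C/[C:4](c1c(F)c(F)c(F)c(F)c1F)=[S+:1]\[O-:9].N#C[C:3]#[C:2]C#N>>C[C@@:4]1(c2c(F)c(F)c(F)c(F)c2F)[S:1][O:9][C:2](C#N)=[C:3]1C#N`. As drawn, from left to right, this step is a 1,3-dipolar cycloaddition of a sulfine (a thiocarbonyl oxide) to an alkyne. Partner A is `C/[C:4](=[S+:1]\[O-:9])c1c(F)c(F)c(F)c(F)c1F`, which bears S1, C4 and O9, and partner B is `N#C[C:3]#[C:2]C#N`, which bears C2 and C3. In partner A, S1 carries a formal positive charge and O9 a formal negative charge, while C4 bears a methyl group and a pentafluorophenyl ring. In partner B, C2 and C3 each bear a cyano group. Two bonds form, C4-C3 and O9-C2, and they close a five-membered ring of C4, S1, O9, C2 and C3. C4-S1 drops to a single bond, and C3-C2 is drawn triple on the left and double on the right.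

The forecaster pictured partner A as a three-atom dipole and partner B as the two-atom partner. It reasoned that the negatively charged O9 would be the nucleophilic end of the dipole. The forecaster expected the two cyano groups to make both alkyne carbons strongly electrophilic and to lower the empty orbital of the alkyne. From this it inferred that O9-C2 should be the shorter forming bond at the transition state. That distance should be typical of a well-developed bond to an electrophilic carbon. The forecaster expected the methyl group and the pentafluorophenyl ring on C4 to keep C4-C3 long and stretched. It thought both partners electron-poor, so that the orbital match should be mediocre. The forecaster reasoned that the loss of translational and rotational freedom would add an entropic cost at room temperature. A mediocre match and that cost should together fix its estimate of the free-energy barrier. The forecaster pictured one bond fairly developed, one still loose and the alkyne only partly bent. It concluded that the transition state should lie in the middle of the path.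

The optimised saddle point has a single imaginary frequency of 431i cm-1, and the path runs in one stage. For the energies, barriers are counted from the separated molecules; unless something else is named they are given in free energy (harmonic, 1 M), in the gas phase, at ωB97M-V/def2-TZVP//B3LYP-D3(BJ)/def2-SVP. The calculation first offers a barrier in electronic energy above the separated molecules at B3LYP-D3(BJ)/def2-SVP in the gas phase that comes to 8.8 kcal/mol. Counted by the convention just named, the step needs a barrier in free energy (harmonic, 1 M) above the separated molecules at ωB97M-V/def2-TZVP//B3LYP-D3(BJ)/def2-SVP in the gas phase that comes to 28.9 kcal/mol. The blind forecast of 27.0 kcal/mol for the barrier in free energy (harmonic, 1 M) above the separated molecules at ωB97M-V/def2-TZVP//B3LYP-D3(BJ)/def2-SVP in the gas phase lies 1.9 kcal/mol under the calculated value and counts as a hit.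

The climb can be taken apart at the saddle point. The electronic distortion energy of partner A at B3LYP-D3(BJ)/def2-SVP in the gas phase, 14.2 kcal/mol, and that of partner B, 14.6 kcal/mol, are about the same. Against these costs stands an electronic interaction energy of -20.1 kcal/mol between the two distorted partners at the transition state at B3LYP-D3(BJ)/def2-SVP in the gas phase. Across the whole step, the calculation has a reaction energy in free energy (harmonic, 1 M) between the separate, relaxed molecules of the two sides at ωB97M-V/def2-TZVP//B3LYP-D3(BJ)/def2-SVP in the gas phase that comes to -33.8 kcal/mol. On the frontier orbitals, the gap from the HOMO of partner A to the LUMO of partner B at B3LYP-D3(BJ)/def2-SVP, 3.4 eV, is smaller than the gap from the HOMO of partner B to the LUMO of partner A at B3LYP-D3(BJ)/def2-SVP, 6.3 eV.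

Now the geometry of the ring being closed. The oxygen end of the new ring has O9-C2 measuring 1.87 Å at the transition state. The forecast of 2.05 Å for O9-C2 is 0.18 Å longer than the calculated value. The carbon end has C4-C3 measuring 2.44 Å. The forecast of 2.45 Å for C4-C3 is 0.01 Å longer than the calculated value and counts as a hit. The finished ring has C4-C3 measuring 1.53 Å at the product end of the path and O9-C2 measuring 1.34 Å.

Lengths give way to electron counts. By bond order is meant the Wiberg bond order in the IAO basis, by charge the IAO charge, at B3LYP-D3(BJ)/def2-SVP. In the charge balance, partner A has given up 0.19 e of charge at the transition state, and partner B has taken up 0.19 e of charge at the transition state. The new contacts stand at a C4-C3 bond order of 0.23 at the transition state and an O9-C2 bond order of 0.44. Beside them the saddle point shows a C4-S1 bond order of 1.31, a C3-C2 bond order of 2.13 and an S1-O9 bond order of 1.09. Measured against the whole path, C4-C3 has made 24% of its change in bond order, and O9-C2 has made 39% of its change in bond order. The motion across the saddle point divides as well: of the stretching of the two forming bonds in the imaginary mode, C4-C3 makes up 27%. The step as a whole has a synchronicity of 0.77 at the transition state. The two forming bonds have made 32% of their change in bond order on average at the transition state. As for the place of the transition state on the path, the blind forecast that the transition state would be central does not hold: the saddle point is early.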